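I start with what the forecaster had. It had the two structures, the bonds that change, the level and the medium. It had no number from the calculation: no energy, no length, no bond order. So I begin where it began, with the drawing.

The step as drawn: `C[N:1]=[N+:3]=[N-:2].COCC[C:9]#[CH:6]>>COCC[c:9]1[n:2][n:3][n:1](C)[cH:6]1`. The step drawn here, read from left to right, is a 1,3-dipolar cycloaddition of an azide to an alkyne. Partner A is `C[N:1]=[N+:3]=[N-:2]`, which bears N1, N2 and N3, and partner B is `[CH:6]#[C:9]CCOC`, which bears C6 and C9.

I read the atoms one by one. N1 carries the methyl group. N2 is the terminal nitrogen. N3 stands between them. C6 is the alkyne carbon with the hydrogen on it. C9 is the alkyne carbon with the chain. Two carbons separate C9 from the ether oxygen. Two new bonds must form: N1-C6 and N2-C9. The product is a ring of five atoms, three nitrogens and two carbons. The methyl group stays on N1, and the chain stays on C9.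

Those are the structures. Now I retell the forecast, in order.

The forecaster judged neither partner to be activated. It expected the frontier orbital gap to stay large. It reasoned that the barrier should be that of an unactivated pair. The forecaster expected both forming bonds to be long and somewhat unequal. It mistook N2 for the more nucleophilic end, which in an azide is the substituted nitrogen, N1. It thought C6 the more electrophilic site, probably wrongly, since the terminal carbon of an alkyl-substituted alkyne is usually the more nucleophilic one. It expected N2-C9 to be a little shorter, and it expected N1-C6 to trail slightly. The forecaster expected a strongly exothermic step with modest bond formation and modest bending of both partners, and it concluded that the transition state would be early.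

That is the whole forecast. I leave it now and go to the calculation.

Unless something else is named, an energy here is an electronic energy at ωB97M-V/def2-TZVP on geometries from B3LYP-D3(BJ)/def2-SVP in the gas phase and a barrier is counted from the complex of the two partners. I split the energy before I look at the height. The 18.2 kcal/mol of electronic energy to distort partner A, the 7.7 kcal/mol of electronic energy to distort partner B and the electronic interaction energy of -11.2 kcal/mol between them add up to the barrier of 14.7 kcal/mol in electronic energy above the separated molecules at B3LYP-D3(BJ)/def2-SVP in the gas phase. That split is one view of the climb. The height I am after is the one from the complex, and I commit to it next. From the complex, the calculation gives a barrier of 23.7 kcal/mol in electronic energy above the complex of the two partners at ωB97M-V/def2-TZVP//B3LYP-D3(BJ)/def2-SVP in the gas phase. The blind forecast of 25.0 kcal/mol for the barrier in electronic energy above the complex of the two partners at ωB97M-V/def2-TZVP//B3LYP-D3(BJ)/def2-SVP in the gas phase lies 1.3 kcal/mol over the calculated value and counts as a hit.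

Now the other end of the path. There I find a reaction energy of -71.7 kcal/mol in electronic energy between the minima at the two ends of the path at ωB97M-V/def2-TZVP//B3LYP-D3(BJ)/def2-SVP in the gas phase. I want the route between those two ends. On its shape, the path has a single stage. As for the two new bonds, along the path N1-C6 and N2-C9 change together.

I stop at the saddle point and read the new bonds one at a time. The optimised structure has an N1-C6 distance of 2.18 Å at the transition state. The forecast of 2.25 Å for N1-C6 is 0.07 Å longer than the calculated value and counts as a hit.

The partner bond is next. At the same saddle point I read an N2-C9 distance of 2.20 Å. The forecast of 2.15 Å for N2-C9 is 0.05 Å shorter than the calculated value and counts as a hit.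

Those distances need a scale, and the end of the path gives one. The path closes with an N1-C6 distance of 1.36 Å at the product end of the path and an N2-C9 distance of 1.37 Å.

Distances leave one question open: how far has the bonding come? I need the electron count of each bond for that. Charges are IAO charges and bond orders are Wiberg bond orders in the IAO basis, at B3LYP-D3(BJ)/def2-SVP. The two new contacts show an N1-C6 bond order of 0.28 at the transition state and an N2-C9 bond order of 0.29. The old bonds of the partners stand at an N1-N3 bond order of 1.46, an N3-N2 bond order of 2.12 and a C6-C9 bond order of 2.54. The two forming bonds have made 22% of their change in bond order on average.

That leaves the position of the transition state on the path. The blind forecast that the transition state would be early holds: this is an early transition state.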